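`C[C:8](=[O:5])/[CH:1]=[C:9](/C1CCC1)[CH3:4]>>C/[C:8]([OH:5])=[CH:1]/[C:9](C1CCC1)=[CH2:4]`

`CO/[C:9]([CH3:4])=[CH:1]/[C:8](C)=[O:5]>>CO[C:9](=[CH2:4])/[CH:1]=[C:8](/C)[OH:5]`

The pair shown is made of two reactions of a single class: from left to right as drawn, a [1,5] sigmatropic shift of hydrogen from a methyl group, cis to the carbonyl group, to the oxygen of an enone or enal, giving a dienol each time.

The cyclobutyl member and the methoxy member share one chain of six named atoms: O5 on C8, C8 joined to C1, C1 joined to C9, C9 joined to C4, and H4 on C4. In both, a methyl group also stands on C8. On the left-hand side of each reaction stands a ketone: O5 is the carbonyl oxygen on C8, a double bond joins C1 and C9, and C4 is a methyl carbon that carries H4. On the right-hand side stands a dienol, with a hydroxyl group on C8 and a terminal methylene at C4. The right-hand side has the new H4-O5 bond, and the H4-C4 bond is gone. C4-C9 rises to a double bond, and C1-C8 rises to a double bond. C9-C1 drops to a single bond, and C8-O5 drops to a single bond. The one group that is changed stands on C9, where the cyclobutyl member carries a cyclobutyl group and the methoxy member a methoxy group. On both sides of each reaction, that group sits directly on C9, an atom whose bonds change. A ring carbon makes the attachment in the cyclobutyl member, and the oxygen of the methoxy group makes it in the methoxy member.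

The structures of reactants and products were optimised once, at B3LYP-D3(BJ)/def2-SVP, and both levels use them; the reaction energies compared are electronic ones, for the gas phase; either member's reaction energy is a difference between the reactant and the product, each at its lowest located minimum: right-hand side less left-hand side; lower means more negative or less positive, and a lower member is named only where the two differ by more than 1.0 kcal/mol.

At B3LYP/def2-SVP, 11.9 kcal/mol is computed as the reaction energy of the cyclobutyl member, 9.5 kcal/mol as that of the methoxy member: the methoxy member is lower in reaction energy by 2.4 kcal/mol.

At B3LYP-D3(BJ)/def2-SVP the cyclobutyl member shows a reaction energy of 11.6 kcal/mol, the methoxy member one of 9.4 kcal/mol: the methoxy member is lower in reaction energy by 2.2 kcal/mol.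

The methoxy member's reaction energy less the cyclobutyl member's equals the energy of an exchange on paper, in which the methoxy member's reaction runs forwards and the cyclobutyl member's backwards.

Putting B3LYP-D3(BJ)/def2-SVP in place of B3LYP/def2-SVP shifts the cyclobutyl member's reaction energy by -0.3 kcal/mol and the methoxy member's by -0.1 kcal/mol; the difference was -2.4 kcal/mol and becomes -2.2 kcal/mol: a change of 0.2 kcal/mol.

From 67 reactions of this class 75 pairs were formed and counted: signs aside, the median is 0.4 kcal/mol for a reaction energy's shift and 0.4 kcal/mol for a difference's change, and 1.0 kcal/mol bounds the change in eight pairs out of ten; for the 49 pairs that can be ranked at B3LYP/def2-SVP, the ranking at B3LYP-D3(BJ)/def2-SVP is the same in 34, reversed in none and too close to call in 15; this pair was itself counted.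

For one more pair from the class, take the difference at B3LYP-D3(BJ)/def2-SVP to be its value at B3LYP/def2-SVP: within 1.0 kcal/mol of that value eight times out of ten; the ranking is kept in 34 of 49 ranked pairs; for a single reaction energy the median shift, 0.4 kcal/mol, is not above the 0.4 kcal/mol by which a difference changes; agreement between the two settings is counted; the accuracy of either level is a separate matter.

This pair's own difference changes by 0.2 kcal/mol between the two settings, within the rule's 1.0 kcal/mol; the ranking is the same both times: the methoxy member lies lower at B3LYP/def2-SVP and at B3LYP-D3(BJ)/def2-SVP.

How often such an estimate holds was counted on some computed cases of the class; for further cases it may hold less often.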